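Two structures, and a first thought about the ring: `C1N(C([c:7]2[cH:3]cc(NC(c3ccccc3-c3ccccc3)=O)[c:5]([cH:2]2)[O:11][C:6](C)(C)[CH:4]=[CH2:1])=O)c2ccsc2CCC1>>c12c(scc2)CCCCN1C([C:7]1[C@H:2]([C:5](=[O:11])C(=C[CH:3]=1)NC(=O)c1ccccc1-c1ccccc1)[CH2:1][CH:4]=[C:6](C)C)=O`.

What happens here is a Claisen shift of an allyl aryl ether.

The forecaster reasoned that the ring would lose its benzene character in the product, and it reasoned that this loss should weigh on the barrier.

What do the drawings show? In the reactant, O11 links the ring carbon C5 to C6, and C6 bears two methyl groups and a vinyl group made of C4 and C1. C2 is a ring carbon with one hydrogen, set between C5 and C7, and C7 carries an amide carbonyl. In the product, C1-C2 has formed and C6-O11 has broken. There, C5 carries O11 as a carbonyl oxygen, and C2 bears the new side chain, in which C1-C4 has become a single bond and C4-C6 a double bond.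

Which features should move the barrier? The forecaster judged that the two methyl groups on C6 would weaken the breaking bond and should help the allyl-cation-like character at C6. It reasoned that the amide carbonyl on C7 might help the ring take up electron density, but it thought that effect should be small. A weak contact from the anilide hydrogen to O11 would stabilise the reactant slightly, and that contact should persist in part at the saddle point. The forecaster inferred a single figure for the barrier from these points.

What shape should the transition state have? The forecaster pictured a loose transition state with both bonds stretched. It reasoned that cleavage of C6-O11 would run ahead of formation of C1-C2, and it expected C1-C2 to be the longer of the two.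

How high is the barrier in the calculation?

A neural network potential named OrbMol v2 yielded the energies and geometries.

Gas-phase electronic energy is meant, counted from the reactant-side minimum. The step carries a 6.9 kcal/mol reaction energy, between the minima at either end. For the climb, the calculation returns a barrier of 32.4 kcal/mol. The blind guess of 31.0 kcal/mol for the barrier lies 1.4 kcal/mol under the calculated value. One starting conformer lies behind the barrier.

What do the bonds look like at the saddle point? Wiberg bond orders were taken from GFN2-xTB. Inside the ring, the computed structure shows C5-C2 with a bond order of 1.22 at the transition state, C2-C7 with a bond order of 1.25 and C7-C3 with a bond order of 1.52. Outside the ring, the same structure has O11-C5 with a bond order of 1.43, C4-C6 with a bond order of 1.41 and C1-C4 with a bond order of 1.50. The two bonds drawn as forming and breaking show C1-C2 with a bond order of 0.31 and C6-O11 with a bond order of 0.25.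

How long is the breaking bond? The reactant has C6-O11 at 1.45 Å at the reactant end, and the saddle point has C6-O11 at 2.16 Å in the transition state. The forecast of 2.35 Å for C6-O11 is 0.19 Å longer than the calculated value.

How long is the forming bond? The product has C1-C2 of length 1.57 Å at the end of the path, and the saddle point has C1-C2 measuring 2.21 Å at the saddle. The forecast of 2.50 Å for C1-C2 is 0.29 Å longer than the calculated value. The potential stands in for ωB97M-V/def2-TZVPD. To match DFT on similar steps, the energy of the saddle point was lowered by three tenths of a kcal/mol.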